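The 3-fluorophenyl member is `C[C:1](=[O:5])[N:6](c1cccc(F)c1)[SiH3:2]>>C/[C:1]([O:5][SiH3:2])=[N:6]\c1cccc(F)c1`, and the 1,3-dioxolan-2-yl member is `C[C:1](=[O:5])[N:6](C1OCCO1)[SiH3:2]>>C/[C:1]([O:5][SiH3:2])=[N:6]\C1OCCO1`. As drawn, from left to right, either reaction is a 1,3-shift of a silyl group from nitrogen to oxygen.

The reacting core stays the same in the 3-fluorophenyl member and the 1,3-dioxolan-2-yl member. Each reactant is an amide: the carbonyl carbon C1 carries a methyl group, a double bond to O5 and a single bond to N6, and N6 bears the silyl group through its silicon atom, Si2. In both reactions Si2-O5 forms and Si2-N6 breaks. C1-O5 drops to a single bond, and N6-C1 rises to a double bond. The one group that is changed is the third substituent on N6, so it sits directly on a reacting atom. In the 3-fluorophenyl member this substituent is a benzene ring joined to N6 through one ring carbon, with a fluorine atom meta to that carbon. In the 1,3-dioxolan-2-yl member it is a saturated five-membered ring holding two oxygen atoms, joined to N6 through the ring carbon that lies between them. Each product has O5 bearing the silyl group, and C1 bearing O5 and the methyl group and joined by a double bond to N6, which keeps its substituent.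

Both kinds of energy are computed on one set of geometries, optimised at B3LYP-D3(BJ)/def2-SVP, with the harmonic frequencies from there; gaps of 1.0 kcal/mol or less are left uncalled; the zero of both barriers is the reactant at its lowest located minimum; the level and the medium stay the same throughout: B3LYP-D3(BJ)/def2-SVP, in the gas phase; for the free energies every molecule counts as an ideal gas at 1 atm and 298.15 K. For the 3-fluorophenyl member the barrier in electronic energy is 12.2 kcal/mol, for the 1,3-dioxolan-2-yl member it is 14.8 kcal/mol; the gap is 2.6 kcal/mol, and the lower barrier is the 3-fluorophenyl member's. In free energy one finds a barrier of 13.4 kcal/mol for the 3-fluorophenyl member and of 13.3 kcal/mol for the 1,3-dioxolan-2-yl member; the gap, 0.1 kcal/mol, is too close to call. With the change of the kind of energy the 3-fluorophenyl member's barrier moves by +1.2 kcal/mol and the 1,3-dioxolan-2-yl member's by -1.5 kcal/mol; the gap, the 1,3-dioxolan-2-yl member's barrier less the 3-fluorophenyl member's, goes from +2.6 kcal/mol to -0.1 kcal/mol: a move of 2.7 kcal/mol. With 236 pairs of 163 reactions of this class counted, the median size of a barrier's move is 0.6 kcal/mol, that of a gap's move 0.5 kcal/mol; 1.2 kcal/mol or less is the move of eight gaps in ten; of the 158 pairs with a called gap in electronic energy the order is the same in free energy for 127, the other way round for 2 and too close to call for 29; the class's count takes in this pair too. For a further pair of this class, the estimate of the gap in free energy is the gap in electronic energy, to within 1.2 kcal/mol in eight cases of ten; against a gap's 0.5 kcal/mol, a barrier's own median move is 0.6 kcal/mol: more, but not twice as much; how true the harmonic treatment is lies outside these numbers. For this pair the gap's move is 2.7 kcal/mol: beyond the 1.2 kcal/mol that covers eight cases of ten; and the order that is called in electronic energy cannot be called in free energy.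

How often such an estimate holds was counted on some computed cases of the class; for further cases it may hold less often.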